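The bonds to be made and broken stand in the labels of `C[C:5](=O)[C:7](C)=[C:8](N)[NH2:3]>>C[C:5](=O)[NH2:3].C[C:7]#[C:8]N`: C5-N3 forms, while C5-C7 and C8-N3 break. The steps classed with this one are steps that start from one molecule, taken from a public data set and computed anew; they share one pattern of bonds with it: a carbon-nitrogen bond forms, a carbon-carbon bond breaks, a carbon-nitrogen bond breaks and a carbon-carbon double bond becomes a triple bond. The class takes in which changing bonds share an atom and leaves out all else in a structure; in size the members go up to 10 non-hydrogen atoms. The reactant, `C[C:5](=O)[C:7](C)=[C:8](N)[NH2:3]`, is a single open-chain molecule: an unsaturated ketone with two amino groups on one alkene carbon. C5 is the ketone carbon; it carries a methyl group and the carbonyl oxygen, and its third neighbour is C7. C7 carries a second methyl group and is joined by the drawn double bond to C8. C8 carries the two amino groups: the nitrogen of one is N3, and the other bears no label. The chain of reacting atoms runs from N3 through C8 and C7 to C5, and N3 has no bond to C5 in the reactant. At the saddle point, these reacting atoms form a ring of four atoms. The step yields two molecules. One is acetamide, `C[C:5]([NH2:3])=O`, in which C5 now bears N3 in place of C7, beside its methyl group and carbonyl oxygen. The other is the alkyne `C[C:7]#[C:8]N`, in which C8-C7 rises to a triple bond, with C7 bearing its methyl group and C8 bearing the one amino group it has kept. The two barriers told here count from the minimum at the reactant end of the path; in this class one molecule passes through the saddle point; all at B3LYP-D3(BJ)/def2-SVP, geometries and harmonic frequencies too, as an ideal gas at 298.15 K and 1 atm. To the electronic barrier are added the changes in zero-point energy and thermal enthalpy and the entropy term, which is minus the temperature times the change in entropy. This step has an electronic barrier of 77.7 kcal/mol; in free energy it stands at 75.0 kcal/mol: a correction of -2.7 kcal/mol. 50 of this class's steps give a median correction of -2.6 kcal/mol; their middle four fifths span -4.0 kcal/mol to -1.3 kcal/mol; the step told here lies inside that range. With 2.6 kcal/mol taken off, the electronic barrier met the barrier in free energy within 1.4 kcal/mol in at least four of five counted steps; the same serves for a further step of the class. 77.7 kcal/mol less 2.6 kcal/mol leaves 75.1 kcal/mol; computed: 75.0 kcal/mol; the gap, 0.1 kcal/mol, lies inside the margin.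

How often such an estimate holds was counted on some computed cases of the class; for further cases it may hold less often.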